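`C[C@@H:2]1[CH2:8][C:4](CC#N)=[N:1]1>>C/[CH:2]=[N:1]/[C:4](CC#N)=[CH2:8]`

`C[C@@H:2]1[CH2:8][C:4](C(=O)C(F)(F)F)=[N:1]1>>C/[CH:2]=[N:1]/[C:4](C(=O)C(F)(F)F)=[CH2:8]`

The two reactions drawn here belong to one class: read from left to right, each is a four-electron ring opening of a 1-azetine.

The one change between the two structures is the group on C4: the cyanomethyl member carries a cyanomethyl group there, and the trifluoroacetyl member carries a trifluoroacetyl group. Every other atom is the same in both. Each reactant is a four-membered ring of three carbons and one nitrogen, with one carbon-nitrogen double bond in the ring. Going round the ring, N1 is double-bonded to C4, C4 is joined to the methylene carbon C8, C8 to C2, and C2 back to N1. C2 also bears a methyl group and a hydrogen.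

In both reactions C8-C2 breaks and the ring opens. C4-N1 drops to a single bond, while N1-C2 and C8-C4 each rise to a double bond. The changed group sits directly on C4, an atom at one end of both C8-C4 and C4-N1, and next to C8, one end of the breaking bond. As drawn, no bond inside the group changes. Each product is an open chain running C2, N1, C4, C8, with the methyl group on C2 and the changed group on C4, and C8 as a terminal methylene.

The geometries come from the gas phase for both media; which barrier is the lower is said only for gaps over 1.0 kcal/mol; both members' barriers are counted from the reactant at its lowest located minimum; the kind of energy and the level stay the same throughout: electronic energy, at B3LYP-D3(BJ)/def2-SVP.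

In the gas phase, the cyanomethyl member has a barrier of 32.1 kcal/mol and the trifluoroacetyl member one of 30.1 kcal/mol; the gap is 2.0 kcal/mol, and the lower barrier is the trifluoroacetyl member's.

The cyanomethyl member's barrier stands at 32.1 kcal/mol and the trifluoroacetyl member's at 29.7 kcal/mol in a conductor-like polarizable continuum model of toluene: the trifluoroacetyl member has the lower one, by 2.4 kcal/mol.

The barriers move by 0.0 kcal/mol for the cyanomethyl member and by -0.4 kcal/mol for the trifluoroacetyl member between the gas phase and the conductor-like model of toluene; the trifluoroacetyl member's barrier less the cyanomethyl member's makes a gap of -2.0 kcal/mol before the change and of -2.4 kcal/mol after, a move of 0.4 kcal/mol.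

With 399 pairs of 336 reactions of this class counted, a gap moves by 0.2 kcal/mol in the median where a barrier moves by 0.2 kcal/mol (sizes alone), and by 0.5 kcal/mol or less in eight pairs of ten; of the 266 pairs whose gap is called in the gas phase, the order is kept in the conductor-like model of toluene by 256, turned round by none and too close to call for 10; this pair is one of those counted.

As for a further pair of this class, the gap in the conductor-like model of toluene is estimated as the gap in the gas phase, plus or minus 0.5 kcal/mol in eight cases of ten; the barriers themselves move no further in this class: 0.2 kcal/mol in the median against 0.2 kcal/mol; none of these numbers says how accurate the continuum model is.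

Worked on this pair: a move of 0.4 kcal/mol, within the 0.5 kcal/mol that eight of ten keep; and the order stands: the lower barrier is the trifluoroacetyl member's in the gas phase and in the conductor-like model of toluene.

How often such an estimate holds was counted on some computed cases of the class; for further cases it may hold less often.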